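Start with the reactant, `CC(=O)OCC[C:4](C)([CH3:3])[S@@:5](C)=[O:2]`. C4 carries four groups: S5, a methyl group, C3, which is a second methyl group, and a two-carbon chain that ends at the oxygen of an ester group. S5 carries O2 and a methyl group of its own, and it is drawn as a stereocentre. H3 is one of the three hydrogens on C3. Along the drawn skeleton, O2, S5, C4, C3 and H3 make an open chain, with O2 at one end and H3 at the other.

The whole step as drawn: `CC(=O)OCC[C:4](C)([CH3:3])[S@@:5](C)=[O:2]>>CC(=O)OCC[C:4](C)=[CH2:3].C[S:5][OH:2]`.

As drawn, from left to right, this step is a sulfoxide syn elimination.

Reading the two sides against each other, two bonds break and one forms: H3-C3 and C4-S5 break, H3-O2 forms, C3-C4 rises to a double bond, and S5-O2 drops to a single bond. On the product side, the sulfur keeps its methyl group and its oxygen, and that oxygen now carries H3. The ester group and its chain are drawn unchanged on both sides.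

The saddle point and the minima on both sides were optimised at B3LYP-D3(BJ)/def2-SVP in gas phase. The levels B3LYP-D3(BJ)/6-31G(d) and ωB97M-V/def2-TZVP are single points on those geometries. How high is the saddle point above the reactant? How much does that number differ from one level to the next? And what separates the reactant from the two relaxed products?

Unless the sentence names something else, read every energy as electronic energy at B3LYP-D3(BJ)/def2-SVP in the gas phase and every barrier as measured from the reactant at its lowest located minimum.

Take the shifts before the barriers, beginning with the level that swaps the basis set and keeps the same functional. From B3LYP-D3(BJ)/def2-SVP to B3LYP-D3(BJ)/6-31G(d)//B3LYP-D3(BJ)/def2-SVP the barrier, counted from the reactant at its lowest located minimum, rises by 3.4 kcal/mol; both barriers are in electronic energy in the gas phase. The remaining level has another functional and another basis set. From B3LYP-D3(BJ)/def2-SVP to ωB97M-V/def2-TZVP//B3LYP-D3(BJ)/def2-SVP the barrier, counted from the reactant at its lowest located minimum, rises by 12.4 kcal/mol; both barriers are in electronic energy in the gas phase.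

Now the barriers themselves, in the same order. With the saddle point and the minima on both sides kept as optimised at B3LYP-D3(BJ)/def2-SVP, the barrier in electronic energy above the reactant at its lowest located minimum in the gas phase comes to 22.3 kcal/mol at B3LYP-D3(BJ)/def2-SVP, 25.7 kcal/mol at B3LYP-D3(BJ)/6-31G(d) and 34.7 kcal/mol at ωB97M-V/def2-TZVP.

Next, the two sides of the equation as separate molecules. The starting entry here is a 12.7 kcal/mol reaction energy at B3LYP-D3(BJ)/def2-SVP in the gas phase, in electronic energy, between the separate, relaxed molecules of the two sides. Beside it stands a 16.1 kcal/mol reaction energy at B3LYP-D3(BJ)/6-31G(d)//B3LYP-D3(BJ)/def2-SVP in the gas phase, in electronic energy, between the separate, relaxed molecules of the two sides. The remaining entry is an 18.2 kcal/mol reaction energy at ωB97M-V/def2-TZVP//B3LYP-D3(BJ)/def2-SVP in the gas phase, in electronic energy, between the separate, relaxed molecules of the two sides.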